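`C[n:6]1[n:7][n:2][c:5](-c2ccc(C(F)F)cc2)[n:3]1`

Student: What exactly changes in this molecule, atom by atom, when its ring opens?

Tutor: Start with the groups at the atoms that matter: a methyl group sits on N6, and a phenyl ring sits on C5, with a difluoromethyl group para to C5 on that phenyl ring. The step as drawn is `C[n:6]1[n:7][n:2][c:5](-c2ccc(C(F)F)cc2)[n:3]1>>C[N-:6][N+:3]#[C:5]c1ccc(C(F)F)cc1.[N:7]#[N:2]`.

The step drawn here, read from left to right, is a loss of dinitrogen from a 2-substituted tetrazole to a nitrile imine.

On the left stands one molecule, `C[n:6]1[n:7][n:2][c:5](-c2ccc(C(F)F)cc2)[n:3]1`, with a five-membered ring of four nitrogens and one carbon. It is drawn without formal charges. On the right stand two molecules. One is dinitrogen, `[N:7]#[N:2]`, made of N7 and N2. The other is the nitrile imine `C[N-:6][N+:3]#[C:5]c1ccc(C(F)F)cc1`, an open chain that holds N6, N3 and C5. It carries a formal negative charge on N6 and a formal positive charge on N3, and these two balance to a neutral molecule.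

Two ring bonds break: C5-N2 and N6-N7. N7 and N2 are neighbours in the ring, and these two breaks cut that pair free from the remaining three ring atoms. The drawing has no new bond between atoms that were apart on the left. C5-N3 is drawn as a triple bond on the right, and N7-N2 is drawn as a triple bond in dinitrogen.

In this class one molecule becomes two; geometries, harmonic frequencies and energies are all computed at B3LYP-D3(BJ)/def2-SVP in the gas phase; each reaction energy is the difference between the separate, relaxed molecules of the two sides: what the product side has, less what the reactant side has. This step has an electronic reaction energy of 28.4 kcal/mol; with zero-point energy it stands at 23.0 kcal/mol: a correction of -5.4 kcal/mol. Zero-point energy is what vibrations hold even at absolute zero; two molecules made from one have fewer vibrations together than the one had. Over all 8,144 computed steps in which one molecule becomes two, whatever their class, none larger than 24 non-hydrogen atoms, -3.8 kcal/mol is the median correction, and from -5.0 kcal/mol to -2.4 kcal/mol lie four in five; for a step whose class is not counted, that gives: electronic reaction energy less 3.8 kcal/mol, margin 1.4 kcal/mol. -5.2 kcal/mol is the median correction of 274 counted steps of this one class; four in five of them lie from -5.4 kcal/mol to -4.8 kcal/mol; this step lies at the lower end of that range. To estimate the reaction energy with zero-point energy of a further step of this class, take 5.2 kcal/mol off its electronic reaction energy and allow 0.4 kcal/mol (how far that range reaches from its median); a margin here is on the correction alone, not on the reaction energy's own accuracy. The coarser rule, worked on this step, gives 24.6 kcal/mol where the calculation has 23.0 kcal/mol: 1.6 kcal/mol apart, outside the coarser rule's margin of 1.4 kcal/mol. With the class known, 28.4 kcal/mol less 5.2 kcal/mol comes to 23.2 kcal/mol, which leaves 0.2 kcal/mol to the computed 23.0 kcal/mol, inside the class's margin of 0.4 kcal/mol; of the two the class's rule lands nearer.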